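A: Take the drawn lactone `C[C@@H:9]1[CH:6]=[C:1](C(F)(F)F)[CH2:5][O:8][C:4]1=O`, a six-membered ring. The ring oxygen O8 is bonded to the carbonyl carbon C4 and to the methylene carbon C5. C4 is bonded to C9, which carries a methyl group, and C9 is bonded to C6, the alkene carbon double-bonded to C1. The trifluoromethyl group sits on C1.

B: And the other member?

A: `C[C@H:9]1[CH:6]=[C:1](F)[CH2:5][O:8][C:4]1=O` has a fluorine atom on C1 in that place. The group on C1 is the one thing changed.

B: Where does that group stand relative to the reacting atoms?

A: Carbon dioxide leaves, and the diene `[CH2:5]=[C:1](/[CH:6]=[CH:9]/C)C(F)(F)F` stays behind. C9-C4 breaks and C5-O8 breaks. C1-C5, C9-C6 and C4-O8 each rise to a double bond, and C6-C1 drops to a single bond. C1 keeps its neighbours, and it stands next to C5, where C5-O8 breaks.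

B: What would one expect from the structures alone?

A: The forecaster reasoned that the departing oxygen would take electron density with it and leave positive character spread over C5, C1 and C6. It mistakenly expected fluorine on C1 to stabilise that charge through its lone pairs, though resonance puts an allyl cation's charge on the end carbons, here C5 and C6, and not on the middle carbon C1. It expected the trifluoromethyl group to raise the energy of an electron-deficient carbon beside it. It concluded that the fluoro member would have the lower barrier. It reasoned that the charge separation would be partial, and it guessed a size for the gap.

B: And the barriers?

A: Energies are given in electronic energy at ωB97M-V/def2-TZVP//B3LYP-D3(BJ)/def2-SVP in the gas phase, unless something else is named, and a barrier is counted from the reactant at its lowest located minimum. The blind forecast that the fluoro member would have the lower barrier does not hold: the barrier in electronic energy above the reactant at its lowest located minimum at ωB97M-V/def2-TZVP//B3LYP-D3(BJ)/def2-SVP in the gas phase for the fluoro member, 46.8 kcal/mol, is higher than that for the trifluoromethyl member, 45.4 kcal/mol.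

B: On the gap?

A: The blind forecast of 2.5 kcal/mol for the gap by which the fluoro member would lie below the other, both barriers taken in electronic energy above the reactant at its lowest located minimum at ωB97M-V/def2-TZVP//B3LYP-D3(BJ)/def2-SVP in the gas phase, came out 3.9 kcal/mol too large. In the calculation, the barrier in electronic energy above the reactant at its lowest located minimum at ωB97M-V/def2-TZVP//B3LYP-D3(BJ)/def2-SVP in the gas phase of the fluoro member lies 1.4 kcal/mol above that of the trifluoromethyl member.

B: And with the energies from the geometry optimisation alone?

A: The barrier in electronic energy above the reactant at its lowest located minimum at B3LYP-D3(BJ)/def2-SVP in the gas phase for the trifluoromethyl member, 40.2 kcal/mol, and that for the fluoro member, 40.9 kcal/mol, are about the same.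

B: Now the transition states. Start at the bond on C5.

A: Bond orders are Wiberg bond orders in the IAO basis and charges are IAO charges, at B3LYP-D3(BJ)/def2-SVP. For C5-O8 and for the atoms C9, O8 and C4, the two members are about the same in the share of its change in bond order that C5-O8 has made, the charge on C9, the charge on O8 and the charge on C4, all at the transition state.

B: Then the carbon-carbon bond C9-C4?

A: The share of its change in bond order that C9-C4 has made at the transition state of the fluoro member, 38%, is smaller than that at the transition state of the trifluoromethyl member, 45%.

B: Which bond stands further along within each member?

A: At the transition state of the trifluoromethyl member, C5-O8 is further along than C9-C4, and at the transition state of the fluoro member, C9-C4 is less advanced than C5-O8.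

B: Where on the path does the saddle point stand?

A: The transition state is central in both members.

B: And where does the step end?

A: For the products, the reaction energy in electronic energy between the separate, relaxed molecules of the two sides at ωB97M-V/def2-TZVP//B3LYP-D3(BJ)/def2-SVP in the gas phase for the fluoro member, -3.9 kcal/mol, is lower than that for the trifluoromethyl member, 0.2 kcal/mol.

B: What about the charge on C5, the atom beside the changed group?

A: The charge on C5 at the transition state of the fluoro member, -0.13 e, is more negative than that at the transition state of the trifluoromethyl member, -0.08 e.

B: Does that charge go along with the barrier here?

A: In this pair the lower barrier in electronic energy above the reactant at its lowest located minimum at ωB97M-V/def2-TZVP//B3LYP-D3(BJ)/def2-SVP in the gas phase goes with the less negative charge on C5 at the transition state.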